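What did the forecaster have to go on? I start there. It had the drawn structures, the list of bonds that change, and the question. It had no energy, no length, no bond order.

I lay out the structures for myself. Partner A is `[NH2:2][NH2:6]`, which bears N2, H6, N6 and H2, and partner B is `C[C:8](C)=[C:5](C)O`, which bears C5 and C8. The whole step is `C[C:5](O)=[C:8](C)C.[NH2:2][NH2:6]>>C[CH:5](O)[CH:8](C)C.[H]/[N:2]=[N:6]\[H]`. C5 carries a methyl group and the hydroxy group. C8 carries two methyl groups. Every position on the double bond is substituted. Two hydrogens leave the nitrogens and land on the carbons. C5-H6 forms and C8-H2 forms. N6-H6 breaks and N2-H2 breaks. The reacting atoms close a ring of six atoms at the saddle point.

Now the forecast, retold briefly. The forecaster reasoned that the donor here gives up its hydrogens reluctantly, because the nitrogen product was thought to be a weak one. It expected a driving force close to zero. From that, the barrier should be high. The forecaster thought that the four substituents on the double bond would keep the donor at a distance and would add to the barrier. The forecaster argued that the hydroxy group pushes electron density toward C8. The hydrogen going to C8 should therefore be further transferred than the one going to C5. So C8-H2 was expected to be the shorter of the two new bonds. Since the step was expected to be about thermoneutral, the saddle point should lie near the middle of the path.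

That is the reasoning. I move on to the calculation, one item at a time.

Geometry comes before energy. I take the bond to C5. The optimised saddle point has C5-H6 at 1.51 Å at the transition state. The forecast of 1.45 Å for C5-H6 was 0.06 Å too short, which counts as a hit.

Next the bond to C8. Here I find C8-H2 at 1.23 Å. On this second length, the forecast of 1.38 Å for C8-H2 was 0.15 Å too long, which counts as a hit.

The nitrogen side completes the ring. As for the two bonds that break, N2-H2 at the transition state, 1.49 Å, is longer than N6-H6, 1.16 Å.

How far has each bond come? I need a definition before I go on: bond orders are Wiberg bond orders in the IAO basis and charges are IAO charges, at B3LYP-D3(BJ)/def2-SVP. On the carbon side, C5-H6 stands at 31% of its change in bond order at the transition state, and C8-H2 stands at 66% of its change in bond order. On the nitrogen side, N6-H6 stands at 32% of its change in bond order, and N2-H2 stands at 66% of its change in bond order. Over all four, the four forming and breaking bonds have made 49% of their change in bond order on average. Where on the path does that put the saddle point? The blind forecast that the transition state would be central holds: the transition state is central.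

I check that this is a proper saddle point. The vibrational analysis shows a single imaginary frequency of 907i cm-1.

Only the energy is left. I state the convention once: unless something else is named, an energy here is an electronic energy at ωB97M-V/def2-TZVP on geometries from B3LYP-D3(BJ)/def2-SVP in the gas phase, and a barrier is counted from the separated molecules. I look at the cost of bending each molecule into shape. The 67.4 kcal/mol of electronic energy to distort partner A, the 22.6 kcal/mol of electronic energy to distort partner B and the electronic interaction energy of -50.5 kcal/mol between them add up to the barrier of 39.5 kcal/mol in electronic energy above the separated molecules at B3LYP-D3(BJ)/def2-SVP in the gas phase. That was the level of the geometry. One other functional returns a barrier of 53.0 kcal/mol in electronic energy above the separated molecules at M06-2X/def2-TZVP//B3LYP-D3(BJ)/def2-SVP in the gas phase. The value to judge comes now, and it is a barrier of 52.6 kcal/mol in electronic energy above the separated molecules at ωB97M-V/def2-TZVP//B3LYP-D3(BJ)/def2-SVP in the gas phase. The blind forecast of 42.0 kcal/mol for the barrier in electronic energy above the separated molecules at ωB97M-V/def2-TZVP//B3LYP-D3(BJ)/def2-SVP in the gas phase was 10.6 kcal/mol too low.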